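The bonds to make and break, by label, in `COC[c:8]1o[cH:1][cH:3][cH:6]1.C[N:7]=[O:4]>>COC[C@:8]12O[C@H:1]([CH:3]=[CH:6]1)[N:7](C)[O:4]2`: C1-N7 and C8-O4 form, and these two are the only bonds drawn as new. The step drawn here, read from left to right, is a hetero-Diels-Alder reaction of a diene with a heterodienophile. Note to self on the diene: it is the ring of the furan `COC[c:8]1[cH:6][cH:3][cH:1]o1`, with carbons C8, C6, C3 and C1 in a row and the ring oxygen joining the two ends, C8 and C1. C1, C3 and C6 each carry one hydrogen. C8 carries the substituent, a methoxymethyl group: a methylene attached to C8, then an ether oxygen, then a methyl group. The heterodienophile is nitrosomethane, `C[N:7]=[O:4]`: N7 carries a methyl group and is doubly bonded to O4, a terminal oxygen. The two ends of the diene differ as drawn. N7 bonds to C1, the end with hydrogen, and O4 bonds to C8, the end with the side chain. Within the furan ring, C1-C3 and C6-C8 each drop to a single bond, and C3-C6 rises to a double bond. N7-O4 drops to a single bond. Nothing is broken outright: every pair of atoms bonded on the left stays bonded on the right. At the saddle point, the reacting atoms C1, C3, C6, C8, O4 and N7 form a ring of six atoms, and the transition state is exo. The product is bicyclic: the N7-O4 unit bridges C1 and C8, and the ring oxygen stays bonded to both. C1 now bears hydrogen, the ring oxygen, C3 and N7, while C8 bears the methoxymethyl group, the ring oxygen, C6 and O4. Both are drawn as stereocentres. Barriers from the separated molecules, in electronic energy, in the gas phase, on geometries optimised at B3LYP-D3(BJ)/def2-SVP. The barrier of this step: 20.4 kcal/mol at M06-2X/def2-TZVP; 19.8 kcal/mol at ωB97M-V/def2-TZVP; the move, -0.6 kcal/mol. Over 638 steps of the class, computed alike, that change has a median of -0.2 kcal/mol; its middle eight tenths run from -1.2 kcal/mol to +0.8 kcal/mol: this step lies inside that span. A small median move, -0.2 kcal/mol: on a next step of this class computed alike allow for 1.0 kcal/mol around the barrier at M06-2X/def2-TZVP with the median added: so near the sum came to the barrier at ωB97M-V/def2-TZVP in eight of ten or more of these steps. Held against this step: the sum, 20.2 kcal/mol, lies 0.4 kcal/mol from the barrier at ωB97M-V/def2-TZVP, 19.8 kcal/mol: inside the allowance.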